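`[Rh+2:2]<-1<-2<-3<-4([O:5]C(C)=[O:4])(<-[c-]5(C)[c]4(C)[c]1(C)[c]3(C)[c]25C)<-[n:3]1c(cc([C@@H](O)CO)nc1-c1cccc[cH:1]1)C1CC1>>[Rh+2:2]1<-2<-3<-4<-5(<-[c]6(C)[c]2([c]3(C)[c-]5(C)[c]64C)C)(<-[n:3]2c(nc([C@H](CO)O)cc2C2CC2)-c2cccc[c:1]21)<-[O:5]=C(C)[OH:4]` Here is the step I mentioned, read from the diol end. A terminal carbon carries a hydroxyl group and joins a stereogenic carbon carrying a second hydroxyl group, and that carbon sits on a pyrimidine ring. Moving round the ring, we pass a ring hydrogen and reach a carbon with a cyclopropyl group, then N3, which is attached to the metal. The carbon beside N3 on the other side carries a phenyl ring, and that ring has C1, with H1 on it, next to the link. The other ring nitrogen stays away from the metal in both forms. From N3 we arrive at Rh2. The ligands on Rh2 at the start include pentamethylcyclopentadienyl and acetate. Energies and geometries were produced by OrbMol v2 (a neural network potential). The acetate holds on through O5, and O4 stands at its outer end, pointing away from the ring of methyl-bearing carbons. The step is a carbon-hydrogen cleavage at rhodium in which a bound carboxylate takes the hydrogen. As drawn, Rh2-C1 and H1-O4 form, and C1-H1 breaks. At the finish, a new ring runs through Rh2, N3, the pyrimidine carbon, the link carbon of the phenyl ring and C1, while acetic acid stays on the metal through O5. The diol and the cyclopropyl group stand apart from these changes.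

The drawing leaves several matters open. Does C1 start out anywhere near the metal? The drawing leaves it out, but at the start C1 is in contact with Rh2. How does that contact tighten as the step proceeds? Rh2-C1 passes from 2.55 Å through 2.21 Å at the top to 2.04 Å. Where is H1 at the top, and where does it end up? C1-H1 runs from 1.10 Å at the outset to 1.33 Å at the top, and H1-O4 passes from 1.33 Å at the top to 0.98 Å at the finish. Does it cross in a line between C1 and O4? At the top the angle C1-H1-O4 comes to 165°. What becomes of the acetate link to the metal? Rh2-O5 goes from 2.05 Å at the outset to 2.10 Å at the top and to 2.17 Å at the finish. How are the groups arranged around Rh2? The angle O5-Rh2-C1 is 101° at the top, and the angle N3-Rh2-C1 moves from 77° at the top to 79° at the finish.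

What does all this cost? OrbMol v2 imitates ωB97M-V/def2-TZVPD; a small network taught at this level on like steps corrected its electronic energies. The start is the form with one arm of the carboxylate free, and the cost of reaching it from the chelate is not counted. Barriers count from the starting form, in gas-phase electronic energy. The path crosses a saddle point 6.7 kcal/mol above the start. One initial conformer stands behind the barrier. The second minimum sits 8.9 kcal/mol below the first, and the finish faces a return barrier of 15.6 kcal/mol. Two caveats belong with these energies. The electronic energies contain no zero-point energy, and a hydrogen moves in this step. The system is a singly charged cation, treated without a counterion. The remaining steps of the cycle were not computed.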